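`C[N:4](C)[C:1](=[O:8])[C:9](O)=[CH2:2]`

Question: what does exchanging the hydroxy group on C9 for an amino group do to the barrier of the shift of the dimethylamino group from C1 to C2?

Start with the structures as drawn. The hydroxy member is `C[N:4](C)[C:1](=[O:8])[C:9](O)=[CH2:2]`, the amino member `C[N:4](C)[C:1](=[O:8])[C:9](N)=[CH2:2]`. In both, N4 carries two methyl groups and is attached to the carbonyl carbon C1, which bears O8. C1 is joined to C9, and C9 is joined to the methylene end C2. The varied group stands on C9, an atom that takes up and gives up no partner itself but lies next to both carbons between which N4 moves. In the step, N4-C2 forms and N4-C1 breaks, and the reacting atoms N4, C1, C9 and C2 close a ring of four at the transition state. For the hydroxy member the whole change reads `C[N:4](C)[C:1](=[O:8])[C:9](O)=[CH2:2]>>C[N:4](C)[CH2:2][C:9](O)=[C:1]=[O:8]`.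

The forecaster reasoned that the amino group would be the stronger donor through C9 into the amide carbonyl, a mistaken premise, since the group is cross-conjugated with that carbonyl and donates into the C9-C2 double bond instead. It reasoned from that premise that the amino reactant would be stabilised to a greater degree, and that this stabilisation would be forfeited in the four-membered transition state. The forecaster argued that the same donation would put electron density on C2 and would work against attack by N4. The forecaster expected the hydroxy member to have less to give up and so the lower barrier.

For the energies, the level is ωB97M-V/def2-TZVP//B3LYP-D3(BJ)/def2-SVP in the gas phase and the energies are given in electronic energy, unless something else is named; a barrier is counted from the minimum at the reactant end of the path. The calculation gives the following for the pair: the barrier in electronic energy above the minimum at the reactant end of the path at ωB97M-V/def2-TZVP//B3LYP-D3(BJ)/def2-SVP in the gas phase of the hydroxy member lies 4.3 kcal/mol above that of the amino member. On the direction: the blind forecast that the hydroxy member would have the lower barrier does not hold: the barrier in electronic energy above the minimum at the reactant end of the path at ωB97M-V/def2-TZVP//B3LYP-D3(BJ)/def2-SVP in the gas phase for the hydroxy member, 67.0 kcal/mol, is higher than that for the amino member, 62.7 kcal/mol. On the size of the gap: the blind forecast of 4.0 kcal/mol for the gap by which the hydroxy member would lie below the other, both barriers taken in electronic energy above the minimum at the reactant end of the path at ωB97M-V/def2-TZVP//B3LYP-D3(BJ)/def2-SVP in the gas phase, came out 8.3 kcal/mol too large.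

Now the transition states, beginning with the new bond to C2. For what comes next, by bond order is meant the Wiberg bond order in the IAO basis, at B3LYP-D3(BJ)/def2-SVP. In the calculation, N4-C2 at the transition state of the hydroxy member, 1.93 Å, is longer than N4-C1, 1.54 Å, and N4-C2 is further along than N4-C1 at the transition state of the hydroxy member. Turning to the other reactant, N4-C2 at the transition state of the amino member, 1.94 Å, is longer than N4-C1, 1.55 Å, and at the transition state of the amino member, N4-C2 is further along than N4-C1. Set side by side, the two members are about the same in the N4-C2 distance, the N4-C1 distance, the share of its change in bond order that N4-C2 has made and the share of its change in bond order that N4-C1 has made, all at the transition state. As for the place on the path, the transition state is central in both members. At the product end the calculation finds that the reaction energy in electronic energy between the minima at the two ends of the path at ωB97M-V/def2-TZVP//B3LYP-D3(BJ)/def2-SVP in the gas phase for the amino member, 32.2 kcal/mol, is lower than that for the hydroxy member, 37.0 kcal/mol.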